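`c1coc(/[CH:1]=[CH:7]/[CH:3]=[CH2:8])c1.CNC(=O)[CH:2]=[CH2:5]`

Six atoms, C1, C7, C3, C8, C5 and C2, form the ring of the reacting atoms at the saddle point of `c1coc(/[CH:1]=[CH:7]/[CH:3]=[CH2:8])c1.CNC(=O)[CH:2]=[CH2:5]>>CNC(=O)[C@H:2]1[C@H:1](c2ccco2)[CH:7]=[CH:3][CH2:8][CH2:5]1`.

The step drawn here, read from left to right, is a Diels-Alder reaction.

C1 carries the five-membered oxygen ring, and C2 carries the methylcarbamoyl group. Two bonds form, C8-C5 and C1-C2. C3-C7 rises to a double bond, while C8-C3, C7-C1 and C5-C2 each drop to a single bond. The saddle point is exo, with the amide carbonyl group s-cis to the reacting C5-C2 double bond.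

Where were these structures found? The saddle point and the minima on both sides were optimised at B3LYP-D3(BJ)/def2-SVP, and each other level named below is a single point on those geometries.

How high is the barrier at the geometry's own level, and what reaction energy goes with it? The setting, unless another is named: electronic energy, B3LYP-D3(BJ)/def2-SVP, the gas phase, with a barrier measured from the separated molecules. The calculation arrives at a barrier of 7.4 kcal/mol in electronic energy above the separated molecules at B3LYP-D3(BJ)/def2-SVP in the gas phase. For the step from left to right it has a -40.2 kcal/mol reaction energy in electronic energy between the separate, relaxed molecules of the two sides at B3LYP-D3(BJ)/def2-SVP in the gas phase.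

What does B3LYP/6-31G(d) give? On those geometries it yields a barrier of 18.6 kcal/mol in electronic energy above the separated molecules at B3LYP/6-31G(d)//B3LYP-D3(BJ)/def2-SVP in the gas phase. The step as a whole comes out with a -29.4 kcal/mol reaction energy in electronic energy between the separate, relaxed molecules of the two sides at B3LYP/6-31G(d)//B3LYP-D3(BJ)/def2-SVP in the gas phase. With B3LYP-D3(BJ)/def2-SVP as the reference, B3LYP/6-31G(d)//B3LYP-D3(BJ)/def2-SVP gives a barrier, counted from the separated molecules, that is 11.2 kcal/mol higher, in electronic energy in the gas phase.

The basis set of the geometry's own level returns in PBE0-D3(BJ)/def2-SVP. What are the two energies there? The barrier is now a barrier of 5.6 kcal/mol in electronic energy above the separated molecules at PBE0-D3(BJ)/def2-SVP//B3LYP-D3(BJ)/def2-SVP in the gas phase. Beside it stands a -50.3 kcal/mol reaction energy in electronic energy between the separate, relaxed molecules of the two sides at PBE0-D3(BJ)/def2-SVP//B3LYP-D3(BJ)/def2-SVP in the gas phase. With B3LYP-D3(BJ)/def2-SVP as the reference, PBE0-D3(BJ)/def2-SVP//B3LYP-D3(BJ)/def2-SVP gives a barrier, counted from the separated molecules, that is 1.8 kcal/mol lower, in electronic energy in the gas phase.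

Two levels remain, and they share a basis set. What does M06-2X/6-311+G(d,p) give? On the same geometries it yields a barrier of 12.2 kcal/mol in electronic energy above the separated molecules at M06-2X/6-311+G(d,p)//B3LYP-D3(BJ)/def2-SVP in the gas phase. The step carries a -43.0 kcal/mol reaction energy in electronic energy between the separate, relaxed molecules of the two sides at M06-2X/6-311+G(d,p)//B3LYP-D3(BJ)/def2-SVP in the gas phase. With B3LYP-D3(BJ)/def2-SVP as the reference, M06-2X/6-311+G(d,p)//B3LYP-D3(BJ)/def2-SVP gives a barrier, counted from the separated molecules, that is 4.8 kcal/mol higher, in electronic energy in the gas phase.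

And ωB97X-D/6-311+G(d,p)? Here the calculation reaches a barrier of 13.5 kcal/mol in electronic energy above the separated molecules at ωB97X-D/6-311+G(d,p)//B3LYP-D3(BJ)/def2-SVP in the gas phase. For the step from left to right there is a -44.6 kcal/mol reaction energy in electronic energy between the separate, relaxed molecules of the two sides at ωB97X-D/6-311+G(d,p)//B3LYP-D3(BJ)/def2-SVP in the gas phase. With B3LYP-D3(BJ)/def2-SVP as the reference, ωB97X-D/6-311+G(d,p)//B3LYP-D3(BJ)/def2-SVP gives a barrier, counted from the separated molecules, that is 6.1 kcal/mol higher, in electronic energy in the gas phase.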